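`COC(=O)[C:5]1=[C:7](C(F)(F)F)[N:3](C)[C:9](=[O:10])[C:2]1=O>>COC(=O)[C:5](/[C:7](C(F)(F)F)=[N:3]/C)=[C:2]=O.[C-:9]#[O+:10]`

`COC(=O)[C:5]1=[C:7](c2ccccc2F)[N:3](C)[C:9](=[O:10])[C:2]1=[O:8]>>COC(=O)[C:5](/[C:7](c1ccccc1F)=[N:3]/C)=[C:2]=[O:8].[C-:9]#[O+:10]`

As drawn, from left to right, either reaction is a loss of carbon monoxide from a pyrrole-2,3-dione to an imidoylketene.

The trifluoromethyl member and the 2-fluorophenyl member start from the same five-membered ring of one nitrogen and four carbons. Walk round it from the nitrogen. N3 carries a methyl group and is bonded to C9, a carbonyl carbon with its oxygen O10. C9 is bonded to C2, a second carbonyl carbon, and C2 is bonded to C5. C5 carries a methyl ester group and is double-bonded to C7, and C7 closes the ring at N3.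

Two bonds break in each reaction, N3-C9 and C9-C2, and no bond forms between atoms that were apart. C9 leaves the ring with O10 as carbon monoxide, the first product, and C9-O10 rises to a triple bond. The remaining atoms make an open chain, the second product. In it, N3-C7 rises to a double bond, which gives an imine. C5-C7 drops to a single bond. C2-C5 rises to a double bond, and C2 keeps its oxygen, so C5, C2 and that oxygen make up the ketene.

The one group that changes sits on C7: a trifluoromethyl group in the trifluoromethyl member, a 2-fluorophenyl group in the 2-fluorophenyl member. Its fluorine stands on the ring carbon next to the one bonded to C7. C7 itself neither loses nor gains a neighbour. It is bonded to N3, an atom that loses a bond.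

For either member a barrier is the height above the reactant at its lowest located minimum; the numbers compared are barriers at B3LYP-D3(BJ)/def2-SVP in the gas phase; gaps of 1.0 kcal/mol or less are left uncalled; one set of geometries, from B3LYP-D3(BJ)/def2-SVP, serves both kinds of energy, and the harmonic frequencies come from there too; 298.15 K and 1 atm, ideal gas, are the conditions of the free energies. The trifluoromethyl member comes to a barrier of 43.3 kcal/mol in electronic energy, the 2-fluorophenyl member to one of 45.4 kcal/mol: the two lie 2.1 kcal/mol apart, and the trifluoromethyl member has the lower barrier. In free energy, the trifluoromethyl member has a barrier of 39.3 kcal/mol and the 2-fluorophenyl member one of 41.1 kcal/mol; between the two lies a gap of 1.8 kcal/mol, the trifluoromethyl member being the lower. Going from electronic energy to free energy, the barrier of the trifluoromethyl member moves by -4.0 kcal/mol, that of the 2-fluorophenyl member by -4.3 kcal/mol: the gap (the 2-fluorophenyl member's barrier less the trifluoromethyl member's) goes from +2.1 kcal/mol to +1.8 kcal/mol and so moves by 0.3 kcal/mol. With 218 pairs of 155 reactions of this class counted, the same change of the kind of energy moves a barrier by 4.6 kcal/mol in the median and a pair's gap by 0.3 kcal/mol, sizes without sign; eight of ten gaps move by 0.7 kcal/mol or less; counted over the 152 pairs whose gap is called in electronic energy: the same order in free energy in 146, the other order in none, too close to call in 6; the count takes in this pair too. Where a further pair of the class comes in, the gap in free energy is usually found within 0.7 kcal/mol of the gap in electronic energy; the barriers themselves move at least twice as far: 4.6 kcal/mol in the median against 0.3 kcal/mol; the 0.7 kcal/mol comes from the spread of the gaps' moves and says nothing of the error of the harmonic treatment. With 0.3 kcal/mol, the move of this pair's gap lies within the allowance of 0.7 kcal/mol; the pair's order holds: the trifluoromethyl member has the lower barrier in electronic energy and in free energy.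

How often such an estimate holds was counted on some computed cases of the class; for further cases it may hold less often.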